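In the dipole `COC(=O)[N-:3][N+:2](C)=[CH2:8]` the reacting methylene carbon C8 is doubly bonded to the cationic nitrogen N2, which carries a methyl group, and N2 is joined to the anionic nitrogen N3, which bears a methyl carbamate group. In the alkene `N#CC[CH:9]=[CH2:6]` the terminal carbon C6 carries only hydrogens, while C9 holds a cyanomethyl group, the cyano group being separated from C9 by one methylene unit. As drawn, C8-C9 forms and N3-C6 forms in the same step. The product `COC(=O)[N:3]1[CH2:6][C@H:9](CC#N)[CH2:8][N:2]1C` contains a five-membered ring with two adjacent nitrogen atoms, and C9 has become a stereocentre. The transition state considered is the endo one.

From the structures alone, the forecaster reasoned that the saturated linker should leave the alkene essentially unactivated. It reasoned that the barrier would then be set chiefly by the distortion of the two partners. The carbamate on N3 was expected to spread the negative charge and make the dipole somewhat less reactive. For the reaction energy, the forecaster argued that the exchange of two pi bonds for two sigma bonds should release much energy, and that the loss of the dipole's delocalisation would offset part of it.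

A convention is needed at this point: barriers are counted from the separated molecules; unless something else is named they are given in electronic energy, in the gas phase, at ωB97M-V/def2-TZVP//B3LYP-D3(BJ)/def2-SVP. Within that convention the saddle point corresponds to a 5.4 kcal/mol barrier in electronic energy above the separated molecules at ωB97M-V/def2-TZVP//B3LYP-D3(BJ)/def2-SVP in the gas phase. On the height of the saddle point, the blind forecast of 20.0 kcal/mol for the barrier in electronic energy above the separated molecules at ωB97M-V/def2-TZVP//B3LYP-D3(BJ)/def2-SVP in the gas phase came out 14.6 kcal/mol too high. The ring closure itself has a reaction energy in electronic energy between the separate, relaxed molecules of the two sides at ωB97M-V/def2-TZVP//B3LYP-D3(BJ)/def2-SVP in the gas phase that comes to -52.5 kcal/mol. The blind forecast of -35.0 kcal/mol for the reaction energy in electronic energy between the separate, relaxed molecules of the two sides at ωB97M-V/def2-TZVP//B3LYP-D3(BJ)/def2-SVP in the gas phase came out 17.5 kcal/mol too high.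

The starting point of the count is the next matter. The two partners form a complex on the way to the saddle point, and from that minimum the calculation gives a 12.2 kcal/mol barrier in electronic energy above the complex of the two partners at ωB97M-V/def2-TZVP//B3LYP-D3(BJ)/def2-SVP in the gas phase. At the level of the geometries, counted from the complex of the two partners the barrier in electronic energy at B3LYP-D3(BJ)/def2-SVP in the gas phase is 8.7 kcal/mol higher than counted from the separated molecules. One caution: in a basis of this size each partner borrows the other's basis functions once the two are close, which lowers the complex and the transition state by a few kcal/mol against the separated molecules (basis-set superposition).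

The level of theory can be varied on the same geometries: the barrier in electronic energy above the separated molecules in the gas phase, always with the saddle point and the minima on both sides as optimised at B3LYP-D3(BJ)/def2-SVP, comes to -0.2 kcal/mol at B3LYP-D3(BJ)/def2-SVP, 3.5 kcal/mol at M06-2X/6-311+G(d,p), 4.2 kcal/mol at ωB97X-D/6-311+G(d,p), 1.7 kcal/mol at ωB97X-D/def2-SVP and 5.4 kcal/mol at ωB97M-V/def2-TZVP. A continuum medium comes last. For acetonitrile, going from the gas phase to the SMD (solvation model based on density) continuum model of acetonitrile at B3LYP-D3(BJ)/def2-SVP, in electronic energy, raises the barrier, counted from the separated molecules, by 3.9 kcal/mol. For toluene, going from the gas phase to the SMD (solvation model based on density) continuum model of toluene at B3LYP-D3(BJ)/def2-SVP, in electronic energy, raises the barrier, counted from the separated molecules, by 1.7 kcal/mol.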